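`CS(=O)(=O)O[B:2](OS(C)(=O)=O)[CH2:8][C:6](C)=[O:9]>>CS(=O)(=O)O[B:2](OS(C)(=O)=O)[O:9][C:6](C)=[CH2:8]`

`CS[B:2](SC)[CH2:8][C:6](C)=[O:9]>>CS[B:2](SC)[O:9][C:6](C)=[CH2:8]`

Each of the two reactions drawn here, read from left to right, is a 1,3-shift of boron from carbon to oxygen in an alpha-boryl ketone.

The single change between the two structures lies on boron: B2 carries two mesyloxy groups in the mesyloxy member and two methylthio groups in the methylthio member. A mesyloxy group is attached to B2 through an oxygen atom, and that oxygen is bonded to a sulfur atom bearing two further oxygen atoms and a methyl group; a methylthio group is attached through its sulfur atom, which bears a methyl group. Each reactant is a ketone with boron on its alpha carbon: the carbonyl carbon C6 is double-bonded to O9 and carries a methyl group, and its other neighbour, the methylene carbon C8, supplies the third bond of B2. In both reactions the B2-O9 bond forms and the B2-C8 bond breaks, while C8-C6 rises to a double bond and C6-O9 drops to a single bond. The varied groups sit on B2 itself, the atom at which one bond forms and another breaks, and their own bonds stay as drawn. Each product is a boron enolate: O9 bridges B2 and C6, C6 carries the methyl group and is double-bonded to the terminal methylene carbon C8, and B2 retains the two groups of its reactant.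

Both kinds of energy are computed on one set of geometries, optimised at B3LYP-D3(BJ)/def2-SVP, with the harmonic frequencies from there; the level and the medium stay the same throughout: B3LYP-D3(BJ)/def2-SVP, in the gas phase; which barrier is the lower is said only for gaps over 1.0 kcal/mol; for either member a barrier is the height above the reactant at its lowest located minimum; the free energies are for 298.15 K, each molecule taken as an ideal gas at 1 atm.

The mesyloxy member's barrier stands at 16.2 kcal/mol and the methylthio member's at 27.7 kcal/mol in electronic energy: the two lie 11.5 kcal/mol apart, and the mesyloxy member has the lower barrier.

The barriers in free energy are 16.5 kcal/mol for the mesyloxy member and 25.8 kcal/mol for the methylthio member: the mesyloxy member has the lower barrier, by 9.3 kcal/mol.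

From electronic energy to free energy the mesyloxy member's barrier moves by +0.3 kcal/mol and the methylthio member's by -1.9 kcal/mol; with its sign, as the methylthio member's barrier less the mesyloxy member's, the gap reads +11.5 kcal/mol and then +9.3 kcal/mol: a move of 2.2 kcal/mol.

With 30 pairs of 35 reactions of this class counted, barriers move by 1.4 kcal/mol in the median, gaps by 1.0 kcal/mol, each taken without its sign; in eight of ten pairs the gap moves by 2.0 kcal/mol at most; 23 of the pairs have a gap that is called in electronic energy: in free energy the order is kept in 19 of these, turned round in none and too close to call in 4; the class's count takes in this pair too.

Should a further pair of this class come up, the gap in free energy is usually found within 2.0 kcal/mol of the gap in electronic energy; against a gap's 1.0 kcal/mol, a barrier's own median move is 1.4 kcal/mol: more, but not twice as much; these numbers leave aside how near the harmonic treatment comes to the truth.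

For this pair the gap's move is 2.2 kcal/mol: beyond the 2.0 kcal/mol that covers eight cases of ten; and the order stands: the lower barrier is the mesyloxy member's in electronic energy and in free energy.

How often such an estimate holds was counted on some computed cases of the class; for further cases it may hold less often.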